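The triple bond of `CC(C)(c1ccccc1F)[C:3]#[CH:8]` has two unlike ends. C8 carries one hydrogen. C3 carries a quaternary carbon, and that carbon bears two methyl groups and an aryl ring with fluorine at the ortho position. The partner `C[S:5][OH:2]` has a methyl group on S5, and S5 is joined to O2, which carries H2. The ring stays outside every drawn bond change: the action lies at C3, C8, S5, O2 and H2. Sulfur keeps its methyl group and its oxygen, and the sulfur-oxygen bond is drawn single at the start and double in each product.

Sulfur can go to either end of the triple bond, with H2 going to the other end in the same step. One path is drawn as `CC(C)(c1ccccc1F)[C:3]#[CH:8].C[S:5][OH:2]>>CC(C)(c1ccccc1F)/[CH:3]=[CH:8]/[S@@:5](C)=[O:2]`. Here C8-S5 and C3-H2 form, O2-H2 breaks and C3-C8 drops to a double bond. Its product `C[S@@](=O)/C=C/C(C)(C)c1ccccc1F` has one hydrogen on each alkene carbon. The other path is drawn as `CC(C)(c1ccccc1F)[C:3]#[CH:8].C[S:5][OH:2]>>CC(C)(c1ccccc1F)[C:3](=[CH2:8])[S@@:5](C)=[O:2]`. Here C3-S5 and C8-H2 form, O2-H2 breaks and C8-C3 drops to a double bond. Its product `[CH2:8]=[C:3]([S@@:5](C)=[O:2])C(C)(C)c1ccccc1F` has two hydrogens on C8, one of them H2, while C3 holds both the sulfur and the quaternary carbon.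

Three questions are open. How far have the new bonds come at each transition state? How high is each barrier from the common start? And what tells the two transition states apart?

For the progress of the bonds, charges are IAO charges and bond orders are Wiberg bond orders in the IAO basis, at B3LYP-D3(BJ)/def2-SVP. Take the path through C8-S5: C3-H2 has made 36% of its change in bond order at the transition state of the sulfur at less substituted carbon path, and C8-S5 has made 46% of its change in bond order. On the path through C3-S5, C8-H2 has made 37% of its change in bond order at the transition state of the sulfur at more substituted carbon path, and C3-S5 has made 46% of its change in bond order. Placed along the whole reaction, the transition state is central in both paths.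

Next come the energies of the two saddle points. Energies are given in electronic energy at ωB97M-V/def2-TZVP//B3LYP-D3(BJ)/def2-SVP in the gas phase and a barrier is counted from the separated molecules, unless something else is named. Set side by side, going from the sulfur at less substituted carbon path to the sulfur at more substituted carbon path lowers the barrier in electronic energy above the separated molecules at ωB97M-V/def2-TZVP//B3LYP-D3(BJ)/def2-SVP in the gas phase by 2.3 kcal/mol, from 15.0 kcal/mol to 12.7 kcal/mol. In the calculation, the sulfur at more substituted carbon path is favoured over the sulfur at less substituted carbon path, of the paths computed.

What tells the two transition states apart? One part of the answer concerns the atoms of the hydroxyl unit: the two paths are about the same in the share of its change in bond order that O2-H2 has made, the charge on O2 and the charge on H2, all at the transition state. The transfer of H2 can also be read within each path, at the bond it leaves and the bond it enters. O2-H2 and C3-H2 are about equally far along at the transition state of the sulfur at less substituted carbon path, and O2-H2 and C8-H2 are about equally far along at the transition state of the sulfur at more substituted carbon path.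

The remaining atoms are the two alkyne carbons and sulfur. With sulfur going to C8, the optimised structure carries -0.22 e on C8 at the transition state of the sulfur at less substituted carbon path, -0.17 e on C3 and 0.63 e on S5. With sulfur going to C3, the charges are -0.36 e on C8 at the transition state of the sulfur at more substituted carbon path, -0.02 e on C3 and 0.61 e on S5.

The two drawn products remain to be compared. For these two structures, the reaction energy in electronic energy between the separate, relaxed molecules of the two sides at ωB97M-V/def2-TZVP//B3LYP-D3(BJ)/def2-SVP in the gas phase on the sulfur at less substituted carbon path, -31.4 kcal/mol, is lower than that on the sulfur at more substituted carbon path, -30.2 kcal/mol. The two saddle points also carry a second pair of barriers: the barrier in electronic energy above the separated molecules at B3LYP-D3(BJ)/def2-SVP in the gas phase on the sulfur at more substituted carbon path, 6.1 kcal/mol, is lower than that on the sulfur at less substituted carbon path, 8.5 kcal/mol.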